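`CC(C)[C:8](C)=[C:5]=O.C[CH:7]=[O:1]>>CC(C)[C@@:8]1(C)[C:5](=O)[O:1][C@@H:7]1C`

`CO[C:8](C)=[C:5]=O.C[CH:7]=[O:1]>>CO[C@@:8]1(C)[C:5](=O)[O:1][C@@H:7]1C`

Each of the two reactions drawn here, read from left to right, is a [2+2] cycloaddition of a ketene with a carbonyl compound to a beta-lactone.

The isopropyl member and the methoxy member share one partner, acetaldehyde, whose carbonyl carbon C7 bears a methyl group and a hydrogen and is doubly bonded to O1. They also share the ketene core: C5 is the central carbon, doubly bonded to its own oxygen and to C8, and C8 carries a methyl group in both. In both reactions two bonds form, C8-C7 and C5-O1. C8-C5 drops to a single bond, and C7-O1 drops to a single bond. The one group that is changed sits directly on C8, an atom that gains a bond: the isopropyl member has an isopropyl group there, joined through its central carbon, and the methoxy member has a methoxy group, joined through its oxygen. The products are beta-lactones with a four-membered ring of C8, C5, O1 and C7. C5 keeps its exocyclic carbonyl oxygen, C7 holds its methyl group and hydrogen, and C8 is a ring carbon bearing the methyl group and the changed group. Each product is drawn as a single stereoisomer, with the configuration given at C8 and C7.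

No lower barrier is named where the two lie within 1.0 kcal/mol; both kinds of energy rest on the geometries computed at B3LYP-D3(BJ)/def2-SVP, and the harmonic frequencies are computed there too; the level and the medium stay the same throughout: B3LYP-D3(BJ)/def2-SVP, in the gas phase; for either member a barrier is the height above the separated molecules; 298.15 K and 1 atm, ideal gas, are the conditions of the free energies; two freely moving molecules have become one body at the saddle point, which trades translation and rotation for vibration, and the free energy counts this trade where the electronic energy does not.

The isopropyl member comes to a barrier of 21.5 kcal/mol in electronic energy, the methoxy member to one of 10.8 kcal/mol, a gap of 10.7 kcal/mol with the methoxy member as the lower.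

For the isopropyl member the barrier in free energy is 36.0 kcal/mol, for the methoxy member it is 24.9 kcal/mol; the gap is 11.1 kcal/mol, and the lower barrier is the methoxy member's.

Going from electronic energy to free energy, the barrier of the isopropyl member moves by +14.5 kcal/mol, that of the methoxy member by +14.1 kcal/mol; the gap between the two, counted as the methoxy member's barrier less the isopropyl member's, changes from -10.7 kcal/mol to -11.1 kcal/mol, by 0.4 kcal/mol.

With 461 pairs of 357 reactions of this class counted, a single barrier moves by a median of 14.1 kcal/mol, the gap of a pair by a median of 0.3 kcal/mol, signs left aside; eight of ten gaps keep within 0.8 kcal/mol; among the 338 pairs with a called gap in electronic energy the order is the same in free energy for 325, the other way round for none and too close to call for 13; this pair is one of those counted.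

When a further pair of the class is taken up, take the gap in electronic energy as the estimate of the gap in free energy, usually to within 0.8 kcal/mol; against a gap's 0.3 kcal/mol, a barrier's own median move is 14.1 kcal/mol: twice as much or more; the 0.8 kcal/mol comes from the spread of the gaps' moves and holds nothing of the error of the harmonic treatment.

For this pair the gap's move is 0.4 kcal/mol: within the 0.8 kcal/mol of eight in ten; the pair's order holds: the methoxy member has the lower barrier in electronic energy and in free energy.

How often such an estimate holds was counted on some computed cases of the class; for further cases it may hold less often.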